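`N#CC[C@@H:9]1[CH2:4][C@H:1]2[CH:11]=[CH:10][C@@H:7]1[CH:2]=[CH:6]2>>N#CC[CH:9]=[CH2:4].[cH:1]1[cH:11][cH:10][cH:7][cH:2][cH:6]1`

`Clc1cccc([C@H:9]2[CH2:4][C@H:1]3[CH:11]=[CH:10][C@@H:7]2[CH:2]=[CH:6]3)c1>>Clc1cccc([CH:9]=[CH2:4])c1.[cH:1]1[cH:11][cH:10][cH:7][cH:2][cH:6]1`

The two reactions drawn here belong to one class: read from left to right, each is a retro-Diels-Alder loss of an alkene from a bicyclooctadiene to an arene.

Same skeleton in both reactions: a bicyclooctadiene, bridgeheads C1 and C7 joined by three two-carbon bridges, each bridgehead with one hydrogen. One bridge is saturated, with C4 on C1 and C9 on C7. The other two are C11-C10 and C2-C6, each drawn as a double bond, with C11 and C6 on C1, C10 and C2 on C7.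

Same bond changes too. Two bonds break, C1-C4 and C7-C9, and that cuts the saturated bridge off at both ends; no bond forms between atoms that start apart. In the same step C9-C4 rises to a double bond. C1-C11, C1-C6, C10-C7 and C7-C2 gain double-bond character, and C11-C10 and C2-C6 become bonds of the benzene ring made of C1, C11, C10, C7, C2 and C6.

What differs is one group, and it sits on C9, itself a reacting atom: C9 gives up its bond to C7 and ends in the new double bond. C4 carries two hydrogens in both. The cyanomethyl member has a methylene on C9, with the cyano group on that methylene. The 3-chlorophenyl member has a benzene ring bound to C9 through one ring carbon, chlorine meta to that carbon.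

Products: benzene, `c1ccccc1`, from both, plus the alkene with its double bond between C9 and C4, `C=CCC#N` from the cyanomethyl member and `C=Cc1cccc(Cl)c1` from the 3-chlorophenyl member.

One set of geometries, from B3LYP-D3(BJ)/def2-SVP, serves both kinds of energy, and the harmonic frequencies come from there too; the zero of both barriers is the reactant at its lowest located minimum; the numbers compared are barriers at B3LYP-D3(BJ)/def2-SVP in the gas phase; two barriers that lie 1.0 kcal/mol or less apart count as too close to call; 298.15 K and 1 atm, ideal gas, are the conditions of the free energies.

In electronic energy, the cyanomethyl member has a barrier of 28.6 kcal/mol and the 3-chlorophenyl member one of 23.6 kcal/mol, a gap of 5.0 kcal/mol with the 3-chlorophenyl member as the lower.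

In free energy one finds a barrier of 25.7 kcal/mol for the cyanomethyl member and of 20.7 kcal/mol for the 3-chlorophenyl member: the two lie 5.0 kcal/mol apart, and the 3-chlorophenyl member has the lower barrier.

The barriers move by -2.9 kcal/mol for the cyanomethyl member and by -2.9 kcal/mol for the 3-chlorophenyl member between electronic energy and free energy: taken as the 3-chlorophenyl member's barrier less the cyanomethyl member's, the gap is -5.0 kcal/mol before the change and after, the same to the tenth.

Taking the counted pairs of the class together, 130 pairs of 110 reactions, barriers move by 2.9 kcal/mol in the median, gaps by 0.2 kcal/mol, each taken without its sign; in eight of ten pairs the gap moves by 0.6 kcal/mol at most; where the gap is called in electronic energy, in 61 pairs, the order holds in free energy in 60, turns in none and is too close to call in 1; the class's count takes in this pair too.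

Where a further pair of the class comes in, the gap in electronic energy stands for the gap in free energy, give or take 0.6 kcal/mol in eight cases of ten; the barriers themselves move at least twice as far: 2.9 kcal/mol in the median against 0.2 kcal/mol; none of these numbers says how accurate the harmonic treatment is.

This pair's own move of the gap, 0.0 kcal/mol, lies within the 0.6 kcal/mol that covers eight cases of ten; and the order stands: the lower barrier is the 3-chlorophenyl member's in electronic energy and in free energy.

How often such an estimate holds was counted on some computed cases of the class; for further cases it may hold less often.

On the same geometries the more reliable ωB97M-V/def2-TZVP gives electronic barriers of 35.6 kcal/mol for the cyanomethyl member and 31.8 kcal/mol for the 3-chlorophenyl member.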